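`COC(=O)OC[CH2:5][C:4](=O)[N:9]=[N+:6]=[N-:8]`

Three bonds have to be made or broken around C5, C4, N9 and N6, and the drawing names their atoms: `COC(=O)OC[CH2:5][C:4](=O)[N:9]=[N+:6]=[N-:8]>>COC(=O)OC[CH2:5][N:9]=[C:4]=O.[N:6]#[N:8]`. As drawn, from left to right, this step is a Curtius rearrangement. C5 leaves C4 and passes to N9, so C5-C4 breaks and C5-N9 forms; N9-N6 breaks as well. On the left stands one molecule, `COC(=O)OC[CH2:5][C:4](=O)[N:9]=[N+:6]=[N-:8]`, with a methyl carbonate at one end, an acyl azide at the other and a two-carbon chain between them. C5 is the methylene carbon of that chain bonded to the carbonyl carbon C4, and its other neighbour is the methylene carbon that carries the carbonate oxygen. C4 holds its oxygen by a double bond and is joined by a single bond to N9, the inner azide nitrogen. N9 is double-bonded to N6, which bears the formal plus charge, and N6 is double-bonded to N8, which bears the formal minus charge. On the right stand two molecules. One is the isocyanate `COC(=O)OC[CH2:5][N:9]=[C:4]=O`, whose chain now ends at N9; C4-N9 rises to a double bond, and C4 keeps its double bond to oxygen. The other is the nitrogen molecule `[N:6]#[N:8]`, made of N6 and N8 alone, with a triple bond between them and no formal charges. The energies are electronic, in the gas phase; the geometries come from B3LYP-D3(BJ)/def2-SVP and stay the same at both levels; reaction energies are differences between the separate, relaxed molecules of the two sides. This step's reaction energy reads -43.3 kcal/mol at B3LYP-D3(BJ)/def2-SVP and -52.3 kcal/mol at ωB97M-V/def2-TZVP; that is a shift of -9.0 kcal/mol. Over 224 counted steps of this class, the same change of level shifts the reaction energy by -9.1 kcal/mol in the median, by -9.6 kcal/mol to -8.6 kcal/mol in eight of ten; this step is among those counted and lies inside that span. Given a further step of the class, the class's rule gives that step's reaction energy at ωB97M-V/def2-TZVP as the one at B3LYP-D3(BJ)/def2-SVP less 9.1 kcal/mol, give or take 0.5 kcal/mol, as far as that span reaches from the median; that margin is on the change of level alone. Applied to this step, the rule turns -43.3 kcal/mol into -52.4 kcal/mol (less 9.1 kcal/mol), against -52.3 kcal/mol at ωB97M-V/def2-TZVP, a gap of 0.1 kcal/mol, inside the margin.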